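`CO/[CH:1]=[CH:9]\[CH:7]=[CH2:2].C/[CH:4]=[CH:5]/C#N`

Six atoms make up the ring at the saddle point: C1, C9, C7, C2, C5 and C4, and the shape is exo. The diene `[CH2:2]=[CH:7]/[CH:9]=[CH:1]\OC` brings its two end carbons, C1 with the methoxy group and C2 as a bare methylene end, and its two inner carbons, C9 and C7. The partner `C/[CH:4]=[CH:5]/C#N` brings C4, which carries the methyl group, and C5, which carries the cyano group. Two bonds form, C2-C5 and C1-C4. C7-C9 rises to a double bond, while C2-C7, C9-C1 and C5-C4 each drop to a single bond. The product is `CO[C@@H]1C=CC[C@H](C#N)[C@H]1C`.

The saddle point and the minima on both sides were optimised at B3LYP-D3(BJ)/def2-SVP, and every other level here is a single point on those structures. What does each level make of this one step? How high is the barrier at each, and how far does each stand from the level of the geometry?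

The level is B3LYP-D3(BJ)/def2-SVP in the gas phase and the energies are given in electronic energy, unless something else is named; a barrier is counted from the separated molecules. The step has a 16.7 kcal/mol barrier in electronic energy above the separated molecules at B3LYP-D3(BJ)/def2-SVP in the gas phase. Now the single points, one level after another. With the same basis set, the calculation gives a 29.0 kcal/mol barrier in electronic energy above the separated molecules at B3LYP/def2-SVP//B3LYP-D3(BJ)/def2-SVP in the gas phase. Beside it stands a 14.8 kcal/mol barrier in electronic energy above the separated molecules at PBE0-D3(BJ)/def2-SVP//B3LYP-D3(BJ)/def2-SVP in the gas phase. The other basis set brings a 21.9 kcal/mol barrier in electronic energy above the separated molecules at M06-2X/def2-TZVP//B3LYP-D3(BJ)/def2-SVP in the gas phase. Next comes a 24.5 kcal/mol barrier in electronic energy above the separated molecules at ωB97X-D/def2-TZVP//B3LYP-D3(BJ)/def2-SVP in the gas phase. The last single point has a 22.9 kcal/mol barrier in electronic energy above the separated molecules at ωB97M-V/def2-TZVP//B3LYP-D3(BJ)/def2-SVP in the gas phase.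

Now the reaction energies, in the same order of levels. What does each level give for the whole step, from the two starting molecules to the ring? The geometry's own level has a reaction energy of -38.4 kcal/mol in electronic energy between the separate, relaxed molecules of the two sides at B3LYP-D3(BJ)/def2-SVP in the gas phase. The single points start with a reaction energy of -29.1 kcal/mol in electronic energy between the separate, relaxed molecules of the two sides at B3LYP/def2-SVP//B3LYP-D3(BJ)/def2-SVP in the gas phase. Next comes a reaction energy of -47.8 kcal/mol in electronic energy between the separate, relaxed molecules of the two sides at PBE0-D3(BJ)/def2-SVP//B3LYP-D3(BJ)/def2-SVP in the gas phase. The other basis set brings a reaction energy of -39.8 kcal/mol in electronic energy between the separate, relaxed molecules of the two sides at M06-2X/def2-TZVP//B3LYP-D3(BJ)/def2-SVP in the gas phase. After it stands a reaction energy of -40.4 kcal/mol in electronic energy between the separate, relaxed molecules of the two sides at ωB97X-D/def2-TZVP//B3LYP-D3(BJ)/def2-SVP in the gas phase. The last one is a reaction energy of -42.3 kcal/mol in electronic energy between the separate, relaxed molecules of the two sides at ωB97M-V/def2-TZVP//B3LYP-D3(BJ)/def2-SVP in the gas phase.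

Back to the barrier, then, and to the distance of each level from the geometry's own, in the same order. Going from B3LYP-D3(BJ)/def2-SVP to B3LYP/def2-SVP//B3LYP-D3(BJ)/def2-SVP, in electronic energy in the gas phase, raises the barrier, counted from the separated molecules, by 12.3 kcal/mol. Next, going from B3LYP-D3(BJ)/def2-SVP to PBE0-D3(BJ)/def2-SVP//B3LYP-D3(BJ)/def2-SVP, in electronic energy in the gas phase, lowers the barrier, counted from the separated molecules, by 1.9 kcal/mol. With the other basis set, going from B3LYP-D3(BJ)/def2-SVP to M06-2X/def2-TZVP//B3LYP-D3(BJ)/def2-SVP, in electronic energy in the gas phase, raises the barrier, counted from the separated molecules, by 5.2 kcal/mol. After that, going from B3LYP-D3(BJ)/def2-SVP to ωB97X-D/def2-TZVP//B3LYP-D3(BJ)/def2-SVP, in electronic energy in the gas phase, raises the barrier, counted from the separated molecules, by 7.8 kcal/mol. And at the end of the row, going from B3LYP-D3(BJ)/def2-SVP to ωB97M-V/def2-TZVP//B3LYP-D3(BJ)/def2-SVP, in electronic energy in the gas phase, raises the barrier, counted from the separated molecules, by 6.2 kcal/mol.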